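Take the drawing `c1cc(C(Nc2nc(Oc3cc(F)c[n:7]c3)cnc2)=O)cc(Cl)c1.[CH3:4][Cl:6]>>n1cc(nc(Oc2c[n+:7](cc(F)c2)[CH3:4])c1)NC(=O)c1cccc(c1)Cl.[Cl-:6]`. N7 is the ring nitrogen of the fluoropyridine ring of the substrate, and a ring carbon bearing hydrogen stands on each side of it. The fluorine and the ether oxygen sit on the two ring carbons beyond those neighbours. On the far side of that oxygen lies a pyrazine ring with two ring nitrogens of its own, carrying the amide that leads to the chlorophenyl ring, but the labels put the new bond on N7. The other partner is small: C4 carries three hydrogens and Cl6. In the product N7 and C4 are bonded, N7 bears a formal positive charge, and Cl6 stands alone as chloride. The drawing shows a displacement of halide from an alkyl halide by the ring nitrogen of a pyridine-type ring.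

How high is the saddle point between these two sides? And when one saddle point can be quoted as several numbers, which number is meant, and counted from where?

For a common reading, numbers mean gas-phase electronic energy, counted from the isolated molecules, unless said otherwise. OrbMol v2 (a neural network potential) provided both geometries and energies. The computation finds a barrier that comes to 30.9 kcal/mol above the isolated molecules, in electronic energy. The path was followed from a single initial conformer.

Now the kind of energy. The treatment of low modes after Grimme gives each vibration an entropy between that of a harmonic oscillator and that of a free rotor, the softer the vibration the closer to the rotor, while zero-point energy and enthalpy stay harmonic. The barrier from the separated molecules rises by 13.0 kcal/mol when free energy (298 K and 1 atm, low modes treated after Grimme) takes the place of electronic energy. The saddle point then stands at a barrier that comes to 43.9 kcal/mol above the isolated molecules, in free energy.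

Now the count itself. The two partners can be taken apart, or held together as the pair they form. For the pair, the computed figure is a barrier that comes to 35.2 kcal/mol above the partners' complex, in electronic energy. Counting from the two partners' complex instead of the isolated molecules puts 4.3 kcal/mol on the electronic barrier. Beside it stands a barrier that comes to 37.7 kcal/mol above the two partners' complex, in free energy. The potential was fitted to ωB97M-V with def2-TZVPD.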